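`Fc1ccccc1/[CH:8]=[S+:6]/[O-:5].FC(F)(F)[C:3]#[CH:1]>>Fc1ccccc1[C@@H:8]1[S:6][O:5][C:3](C(F)(F)F)=[CH:1]1`

`CC(C)/[CH:8]=[S+:6]/[O-:5].FC(F)(F)[C:3]#[CH:1]>>CC(C)[C@H:8]1[S:6][O:5][C:3](C(F)(F)F)=[CH:1]1`

The two reactions drawn here belong to one class: read from left to right, each is a 1,3-dipolar cycloaddition of a sulfine (a thiocarbonyl oxide) to an alkyne.

The one change between the two structures is the group on C8: the 2-fluorophenyl member carries a 2-fluorophenyl ring there, the isopropyl member an isopropyl group. Everything else in the two drawings is alike. In each sulfine, C8 holds one hydrogen and a double bond to S6; S6 carries a positive charge and is bonded to O5, which carries a negative charge. The partner in both members is the same alkyne: C1 holds a hydrogen, C3 holds a trifluoromethyl group, and a triple bond joins C1 and C3. Two bonds form, C8-C1 and O5-C3. C8-S6 drops to a single bond, C1-C3 drops to a double bond, and no bond breaks outright. The changed group stands directly on C8, an atom that gains a bond. In the 2-fluorophenyl member, the fluorine is on the ring carbon next to the one bonded to C8. In the isopropyl member, C8 is bonded to a carbon bearing two methyl groups. Each product is a neutral five-membered ring of C8, S6, O5, C3 and C1, with its double bond between C1 and C3. The trifluoromethyl group stands on C3, next to O5.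

Both members' barriers are counted from the separated molecules; the geometries come from B3LYP-D3(BJ)/def2-SVP for both levels; the barriers are told in electronic energy, in the gas phase; at 1.0 kcal/mol or less a gap counts as too close to call.

At B3LYP-D3(BJ)/def2-SVP the barrier is 8.8 kcal/mol for the 2-fluorophenyl member and 9.2 kcal/mol for the isopropyl member: 0.4 kcal/mol apart, and so too close to call.

For the 2-fluorophenyl member the barrier at ωB97M-V/def2-TZVP is 17.8 kcal/mol, for the isopropyl member it is 19.2 kcal/mol: the 2-fluorophenyl member has the lower one, by 1.4 kcal/mol.

From B3LYP-D3(BJ)/def2-SVP to ωB97M-V/def2-TZVP the 2-fluorophenyl member's barrier moves by +9.0 kcal/mol and the isopropyl member's by +10.0 kcal/mol; the isopropyl member's barrier less the 2-fluorophenyl member's makes a gap of +0.4 kcal/mol before the change and of +1.4 kcal/mol after, a move of 1.0 kcal/mol.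

Among 562 counted pairs that 457 reactions of the class form, barriers move by 10.3 kcal/mol in the median, gaps by 0.5 kcal/mol, each taken without its sign; in eight of ten pairs the gap moves by 1.1 kcal/mol at most; where the gap is called at B3LYP-D3(BJ)/def2-SVP, in 276 pairs, the order holds at ωB97M-V/def2-TZVP in 214, turns in none and is too close to call in 62; this pair is among those counted.

Turning to a further pair of the class, take the gap at B3LYP-D3(BJ)/def2-SVP as the estimate of the gap at ωB97M-V/def2-TZVP, usually to within 1.1 kcal/mol; a barrier by itself moves by 10.3 kcal/mol in the median, at least twice as far as a gap (0.5 kcal/mol); these numbers are on the change of level alone, not on how true either level is.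

This pair's gap moves by 1.0 kcal/mol, within the 1.1 kcal/mol that eight of ten keep; too close to call at B3LYP-D3(BJ)/def2-SVP, the pair's order is called at ωB97M-V/def2-TZVP: the 2-fluorophenyl member has the lower barrier.

How often such an estimate holds was counted on some computed cases of the class; for further cases it may hold less often.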